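Look at the two molecules before anything else. The azide is `N#Cc1ccc([N:1]=[N+:3]=[N-:8])cc1`: N1 carries the aryl ring, which has a cyano group at its para position, N3 is the central nitrogen with the formal positive charge, and N8 is the terminal nitrogen with the formal negative charge. The alkene is `COC[CH:2]=[CH2:6]`: C2 carries the methoxymethyl group, and C6 is the plain methylene end.

What can these two do with each other? The ends of the azide add across the double bond of the alkene, and a ring of five atoms closes. There are two ways to line the partners up. In the path called substituted carbon at terminal nitrogen, N1-C6 forms and N8-C2 forms, and you arrive at `COC[C@@H:2]1[N:8]=[N:3][N:1](c2ccc(C#N)cc2)[CH2:6]1`. In the path called substituted carbon at substituted nitrogen, N1-C2 forms and N8-C6 forms, and you arrive at `COC[C@@H:2]1[N:1](c2ccc(C#N)cc2)[N:3]=[N:8][CH2:6]1`. In both, the reacting atoms form a ring of five atoms at the transition state. The fork is a matter of orientation only.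

Which way would you bet from the drawings alone? A forecaster who saw no number tried it. The forecaster reasoned that the cyano group should pull electron density out of the azide and lower its empty orbital. It reasoned that the leading interaction would then run from the filled orbital of the alkene to that empty orbital. The forecaster pictured the larger lobe of the alkene's filled orbital on the unsubstituted carbon C6. The forecaster mistakenly thought that the empty orbital of the azide would be concentrated on the aryl-bearing nitrogen N1, when in fact its larger lobe is on the terminal nitrogen N8. On that mistaken premise, large lobe on large lobe should put C6 on N1 and C2 on N8. The methoxymethyl group was thought to be too small to weigh against this. The forecaster expected that the path with the substituted carbon at the terminal nitrogen would have the lower barrier, and that the margin would be small.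

Before any energy, the convention: what follows is electronic energy at ωB97M-V/def2-TZVP on geometries from B3LYP-D3(BJ)/def2-SVP in the gas phase wherever nothing else is named, with each barrier counted from the separated molecules. On the question of which barrier lies below the other, the blind forecast that the substituted carbon at terminal nitrogen path would have the lower barrier does not hold: the barrier in electronic energy above the separated molecules at ωB97M-V/def2-TZVP//B3LYP-D3(BJ)/def2-SVP in the gas phase on the substituted carbon at terminal nitrogen path, 17.3 kcal/mol, is higher than that on the substituted carbon at substituted nitrogen path, 16.2 kcal/mol. The blind forecast of 1.5 kcal/mol for the gap by which the substituted carbon at terminal nitrogen path would lie below the other, both barriers taken in electronic energy above the separated molecules at ωB97M-V/def2-TZVP//B3LYP-D3(BJ)/def2-SVP in the gas phase, came out 2.6 kcal/mol too large.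

Now set the two barriers side by side yourself: the barrier in electronic energy above the separated molecules at ωB97M-V/def2-TZVP//B3LYP-D3(BJ)/def2-SVP in the gas phase of the substituted carbon at terminal nitrogen path lies 1.1 kcal/mol above that of the substituted carbon at substituted nitrogen path. In the calculation, the substituted carbon at substituted nitrogen path is favoured over the substituted carbon at terminal nitrogen path, of the paths computed.

Do the products tell the two paths apart? Here the reaction energy in electronic energy between the separate, relaxed molecules of the two sides at ωB97M-V/def2-TZVP//B3LYP-D3(BJ)/def2-SVP in the gas phase on the substituted carbon at substituted nitrogen path, -33.4 kcal/mol, and that on the substituted carbon at terminal nitrogen path, -33.6 kcal/mol, are about the same.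

Then you have to look at the transition states themselves. One note on terms comes ahead of that: charges are IAO charges and bond orders are Wiberg bond orders in the IAO basis, at B3LYP-D3(BJ)/def2-SVP. Where on the way do the saddle points lie? The computed bond orders say that the transition state is early in both paths. How far have the new bonds come? On one path, N1-C6 has made 32% of its change in bond order at the transition state of the substituted carbon at terminal nitrogen path, and N8-C2 has made 36% of its change in bond order. On the other path, N1-C2 has made 30% of its change in bond order at the transition state of the substituted carbon at substituted nitrogen path, and N8-C6 has made 40% of its change in bond order.

And the charges on the ends of the azide? For the aryl-bearing nitrogen, the charge on N1 at the transition state of the substituted carbon at terminal nitrogen path, -0.17 e, is more positive than that at the transition state of the substituted carbon at substituted nitrogen path, -0.20 e. For the terminal nitrogen, the charge on N8 at the transition state of the substituted carbon at substituted nitrogen path, -0.12 e, and that at the transition state of the substituted carbon at terminal nitrogen path, -0.14 e, are about the same. The carbons of the alkene come next. One saddle point shows -0.24 e on C6 at the transition state of the substituted carbon at terminal nitrogen path and -0.14 e on C2. Its rival shows -0.28 e on C6 at the transition state of the substituted carbon at substituted nitrogen path and -0.09 e on C2.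

One thing remains to check: what does the method that supplied the geometries say about the two barriers? There, the barrier in electronic energy above the separated molecules at B3LYP-D3(BJ)/def2-SVP in the gas phase on the substituted carbon at terminal nitrogen path, 11.2 kcal/mol, is higher than that on the substituted carbon at substituted nitrogen path, 9.7 kcal/mol.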